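A: The forecaster could see the structures, the bonds that change, the level and the medium. It could see no number of the calculation. The step as drawn is `[H]/N=[CH:3]\[C:1](C)=[C:5](\N)[O:4]C>>[H]/N=[CH:3]\[O:4]C.C[C:1]#[C:5]N`.

B: Read the left side for me.

A: C1 carries a methyl group and C3, and it is double-bonded to C5. C5 carries an amino group and the methoxy oxygen O4. C3 is the carbon of the imine group.

B: And what has to happen to reach the right side?

A: Two bonds break and one forms. C1-C3 breaks, C5-O4 breaks and C3-O4 forms. The methoxy group thus moves from C5 to C3. C5-C1 is drawn double on the left and triple on the right. At the transition state the reacting atoms C1, C3, O4 and C5 form a ring of four atoms.

B: What would somebody make of that with only these drawings in hand?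

A: The forecaster reasoned that this four-centre migration would be thermally very difficult.

B: On what grounds?

A: The forecaster argued that the breaking bonds would stretch a long way before the forming bond gained much strength. The forecaster also thought that taking apart the conjugated system would add to the cost. Help from the amino group, the methyl group and the imine nitrogen should count for little.

B: Where would that put the saddle point?

A: The forecaster expected it late on the path. The forecaster pictured C1-C3 nearly broken and C5-O4 well on the way out, with C3-O4 still long. The forecaster guessed one figure for the barrier and one distance each for C1-C3 and C3-O4.

B: Now the calculation. Take the carbon-carbon bond that has to go.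

A: The optimised structures have a C1-C3 distance of 1.47 Å at the reactant end of the path and a C1-C3 distance of 1.59 Å at the transition state. The forecast of 2.15 Å for C1-C3 came out 0.56 Å too long.

B: And the bond that has to close?

A: Its end point is a C3-O4 distance of 1.36 Å at the product end of the path, and the saddle point has a C3-O4 distance of 1.61 Å at the transition state. On this bond, the forecast of 1.85 Å for C3-O4 came out 0.24 Å too long.

B: What about the oxygen's old partner?

A: Here the calculation has a C5-O4 distance of 1.36 Å at the reactant end of the path and a C5-O4 distance of 2.16 Å at the transition state.

B: Distances are one measure of a bond. What is the other?

A: For what comes next, the charges are IAO charges and the bond orders are of Wiberg's kind, in the IAO basis, at B3LYP-D3(BJ)/def2-SVP. The saddle point carries a bond order of 0.64 for C3-O4 at the transition state and a bond order of 1.92 for C5-C1. The bond order of C5-O4 at the transition state, 0.18, is smaller than that of C1-C3, 0.80.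

B: How far has each bond come, then?

A: C5-O4 has made 82% of its change in bond order at the transition state. C3-O4 has made 60% of its change in bond order. C1-C3 has made 28% of its change in bond order. The three forming and breaking bonds have made 57% of their change in bond order on average, and the calculation gives a synchronicity of 0.74 at the transition state. On the look of the saddle point, the blind forecast that the transition state would be late does not hold: the saddle point is central.

B: Does the path stop anywhere on the way?

A: The path runs in one stage, and along the path C5-O4 changes before C1-C3.

B: What do the charges add on the atoms of the migrating oxygen's old bond?

A: The reactant has -0.36 e on O4 at the reactant end of the path, and the saddle point has -0.47 e on O4 at the transition state. On the carbon partner, the reactant has 0.32 e on C5 at the reactant end of the path, and the saddle point has 0.18 e on C5 at the transition state.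

B: That leaves the energy. How high is the climb?

A: From here on, energies are given in electronic energy at ωB97M-V/def2-TZVP//B3LYP-D3(BJ)/def2-SVP in the gas phase, unless something else is named, and a barrier is counted from the minimum at the reactant end of the path. The step as a whole comes with a reaction energy in electronic energy between the minima at the two ends of the path at ωB97M-V/def2-TZVP//B3LYP-D3(BJ)/def2-SVP in the gas phase that comes to 30.8 kcal/mol. For the climb itself the calculation arrives at a barrier in electronic energy above the minimum at the reactant end of the path at ωB97M-V/def2-TZVP//B3LYP-D3(BJ)/def2-SVP in the gas phase that comes to 83.0 kcal/mol. The blind forecast of 62.0 kcal/mol for the barrier in electronic energy above the minimum at the reactant end of the path at ωB97M-V/def2-TZVP//B3LYP-D3(BJ)/def2-SVP in the gas phase came out 21.0 kcal/mol too low.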